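Start with what the drawing gives you, the groups on and next to the reacting atoms, and keep the whole reaction in front of you: `COc1ccc([C:8](=[O:5])[CH:9]=[C:10]=[O:3])cc1.CO[C:4]#[CH:1]>>COc1ccc(-[c:8]2[o:5][c:4](OC)[cH:1][c:10](=[O:3])[cH:9]2)cc1`. As drawn, from left to right, this step is a [4+2] cycloaddition of an alpha-oxoketene with an alkyne to a 4H-pyran-4-one.

What sits where in the alpha-oxoketene? Its reacting atoms run O5, C8, C9, C10. O5 is the ketone oxygen, double-bonded to C8. C8 bears a phenyl ring, and that ring carries a methoxy group para to C8. C9 carries one hydrogen and stands between the ketone carbon C8 and the ketene carbon C10. C10 carries O3 through a double bond and has no hydrogen.

And the alkyne? Its triple bond joins C4 and C1. C4 bears a methoxy group, attached through that group's oxygen, and C1 bears one hydrogen. Notice where the two methoxy groups stand: one sits directly on a reacting atom, C4, and the other sits on the phenyl ring attached to C8.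

Which bonds have to change? Two bonds form, both between the partners. O5-C4 joins the ketone oxygen to the alkyne carbon with the methoxy group, and C10-C1 joins the ketene carbon to the alkyne carbon with the hydrogen. As drawn, no bond breaks. Inside the alpha-oxoketene, O5-C8 drops to a single bond, C9-C10 drops to a single bond, and C8-C9 rises to a double bond. In the alkyne, the triple bond C4-C1 becomes a double bond.

What do you get? Walk round the new ring: O5, C4, C1, C10, C9, C8, and back to O5. That makes six ring atoms, four from the alpha-oxoketene and two from the alkyne, in the product `COc1ccc(-[c:8]2[cH:9][c:10](=[O:3])[cH:1][c:4](OC)[o:5]2)cc1`. Where do the groups end up? The methoxyphenyl group stays on C8 and the methoxy group stays on C4, so both ring carbons bonded to O5 carry a substituent. C10, with O3 on it, stands opposite O5 across the ring, and its neighbours C9 and C1 each keep their one hydrogen.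

How far a bond has come means the share that it has made of its change in Wiberg bond order between the path's two ends; energies are electronic, at B3LYP-D3(BJ)/def2-SVP, in the gas phase, counted from the complex of the two partners. The step has a barrier of 10.0 kcal/mol and a reaction energy of -67.3 kcal/mol. The saddle point has O5-C4 at 2.64 Å (bond order 0.03) and C10-C1 at 2.09 Å (bond order 0.31). The 102 steps of its class, computed alike, have a median of 24% for how far the two forming bonds have come at the saddle point, and eight of ten lie between 15% and 27%; here it is 15% on the mean: this step lies at the lower edge of that span, within a point of its end. Up to a reaction energy of -58.8 kcal/mol, their median, these steps make up the more downhill half, with saddle points at a median of 21%; the other half at 26%: in this class the bonds have come less far at the saddle points of the more downhill steps; this step is of the more downhill half. Three classes computed alike, in the order of their median reaction energies, each with that median and with the median of how far the bonds have come at its saddle points: this step's own class, 102 steps: -58.8 kcal/mol, 24%; 210 steps of the kind an electrocyclic ring opening of a cyclobutene: -9.5 kcal/mol, 45%; 209 steps of the kind a [1,5]-sigmatropic shift of a silyl group around a cyclopentadiene ring: +1.8 kcal/mol, 51%. Of every 100 steps of this step's class 0 have the bond in O5-C4's place further along at the saddle point, 81 the one in C10-C1's place, and in 19 the two are level or no call can be made; in this step C10-C1 is the further along. In this step's class the bonds have come within 9 points of the class's median in eight of ten or more of the steps: so much to allow for on a next step of the class; less far the more downhill that next step is.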